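`Cc1c[cH:2][c:4]([N:8]2[CH2:1][CH2:6][N:5](C(=O)Nc3ncc(Cl)s3)[CH2:7][C@H:3]2[CH3:9])cc1Cl`

I start at the far end, on the chlorothiazole ring. Its amino nitrogen leads to the urea carbonyl, and that carbonyl lands on N5. N5 belongs to the saturated ring, and I walk it atom by atom: C7, C3, N8, C1, C6. N8 carries the chlorotolyl ring through C4, and C3 carries the methyl carbon C9. The moving part is that saturated ring, C1-C6-N5-C7-C3-N8. What happens here is a piperazine ring moving out of its chair. I want numbers for that motion. Both energies and geometries come from OrbMol v2, a neural network potential. I look at C3 first. C9 on C3 is axial in the starting chair. A chair with an axial group need not be the lower of the ring's two chairs.

The forecaster judged the starting chair relaxed, reasoning that N5 lay essentially flat under its urea carbonyl, that N8 was partly flattened by its aryl ring, and that C9 sat axial to escape a clash with that aryl group. It took an all-carbon ring as its yardstick and reasoned that two flattened nitrogens should cheapen the torsions about their bonds and bring the climb down. Against this it weighed C9, which would swing toward the aryl plane as the ring twisted around C3 and N8 and so revive the clash. It also saw the aryl group at C4 having to rotate, or N8 having to pyramidalise, at some cost in conjugation, while the hydrogen on C2 pressed against the substituents of C1 and C3. The urea, it thought, would stay largely planar and ride along at a small cost against C6 and C7. With these penalties added back, it committed to a barrier slightly below that of the all-carbon ring.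

Now I turn to the calculation. The ring begins as a chair and finishes as a boat-like form. I check the ring geometry along the path. At the transition state the ring's puckering amplitude comes to 0.51 Å; it is 0.54 Å in the chair and 0.72 Å in the boat-like form. The departure from flat about C4-N8 is about 5° at the transition state. I am ready for the energies. The measure is gas-phase electronic energy, from the starting form, unless said otherwise. I read off a saddle point 5.9 kcal/mol above the start in electronic energy and then 6.3 kcal/mol as the free energy of activation at 298 K (low modes after Grimme). The path was followed from a single starting conformer. On the barrier in electronic energy the forecaster said 9.5 kcal/mol, which is 3.6 kcal/mol too high. The potential stands in for ωB97M-V/def2-TZVPD. I compare the two ends of the path. The end minus the start is -0.2 kcal/mol in electronic energy, too little to call one the lower. In free energy at 298 K, the end minus the start is 0.0 kcal/mol. This is the first leg of a ring inversion; the way on to the other chair was not computed.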